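How high is the barrier for this step, and how much does that number differ from one level of theory to another?

Let us go slowly and start with what sits on the reacting atoms in `Clc1cccc(C[C:1]#[CH:6])c1.C[S:9][OH:2]>>C[S@@:9](/[CH:6]=[CH:1]/Cc1cccc(Cl)c1)=[O:2]`. In the alkyne, C1 carries a methylene group, which links it to a benzene ring with chlorine in the meta position, and C6 is the terminal carbon with its own hydrogen. In the other molecule, S9 carries a methyl group and O2, and O2 carries H2. On the right-hand side, S9 is bonded to C6 and doubly bonded to O2, while the former H2 is bonded to C1. Compare the two sides and you can count the changes: two bonds form, C6-S9 and C1-H2, and one breaks, O2-H2. C1-C6 is drawn triple on the left and double on the right.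

As drawn, from left to right, this step is a syn addition of a sulfenic acid to an alkyne over five centres, giving the vinyl sulfoxide.

The saddle point and the minima on both sides were optimised at B3LYP-D3(BJ)/def2-SVP, and each other level here is a single point on those structures. That leaves two open questions. How high is the barrier at each of the other levels? And how far does each of those numbers lie from the one at the geometry's own level?

Some convention comes in here: barriers are counted from the separated molecules; unless something else is named they are given in electronic energy, in the gas phase, at B3LYP-D3(BJ)/def2-SVP. Our starting point in the calculation is a barrier of 8.7 kcal/mol above the separated molecules, in electronic energy at B3LYP-D3(BJ)/def2-SVP in the gas phase. Changing the basis set alone, the calculation has a barrier of 11.4 kcal/mol above the separated molecules, in electronic energy at B3LYP-D3(BJ)/def2-TZVP//B3LYP-D3(BJ)/def2-SVP in the gas phase. A second functional with its own basis set yields a barrier of 14.4 kcal/mol above the separated molecules, in electronic energy at M06-2X/6-31G(d)//B3LYP-D3(BJ)/def2-SVP in the gas phase. The remaining level yields a barrier of 18.0 kcal/mol above the separated molecules, in electronic energy at ωB97X-D/6-311+G(d,p)//B3LYP-D3(BJ)/def2-SVP in the gas phase.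

Now the two ends of the step, in the same order. For the two sides as drawn, the computed result is a reaction energy of -27.5 kcal/mol between the separate, relaxed molecules of the two sides, in electronic energy at B3LYP-D3(BJ)/def2-SVP in the gas phase. Next comes a reaction energy of -34.0 kcal/mol between the separate, relaxed molecules of the two sides, in electronic energy at B3LYP-D3(BJ)/def2-TZVP//B3LYP-D3(BJ)/def2-SVP in the gas phase. The second functional gives a reaction energy of -27.5 kcal/mol between the separate, relaxed molecules of the two sides, in electronic energy at M06-2X/6-31G(d)//B3LYP-D3(BJ)/def2-SVP in the gas phase. The remaining level gives a reaction energy of -25.4 kcal/mol between the separate, relaxed molecules of the two sides, in electronic energy at ωB97X-D/6-311+G(d,p)//B3LYP-D3(BJ)/def2-SVP in the gas phase.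

That brings us back to your second question, and we can take the barriers one at a time. For the change of basis set, in electronic energy in the gas phase, the change from B3LYP-D3(BJ)/def2-SVP to B3LYP-D3(BJ)/def2-TZVP//B3LYP-D3(BJ)/def2-SVP raises the barrier, counted from the separated molecules, by 2.7 kcal/mol. For the second functional, in electronic energy in the gas phase, the change from B3LYP-D3(BJ)/def2-SVP to M06-2X/6-31G(d)//B3LYP-D3(BJ)/def2-SVP raises the barrier, counted from the separated molecules, by 5.7 kcal/mol. And for the remaining level, in electronic energy in the gas phase, the change from B3LYP-D3(BJ)/def2-SVP to ωB97X-D/6-311+G(d,p)//B3LYP-D3(BJ)/def2-SVP raises the barrier, counted from the separated molecules, by 9.3 kcal/mol. Outside that comparison, ωB97M-V/def2-TZVP, which benchmarks usually find more accurate, gives this step a barrier of 15.5 kcal/mol and a reaction energy of -32.5 kcal/mol on the same geometries.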